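`C1CCC(/[CH:8]=[S+:4]/[O-:1])C1.FC(F)(F)[C:7]#[CH:2]`

On the left of the arrow a cyclopentyl group sits on C8 and a trifluoromethyl group sits on C7: `C1CCC(/[CH:8]=[S+:4]/[O-:1])C1.FC(F)(F)[C:7]#[CH:2]>>FC(F)(F)[C:7]1=[CH:2][C@H:8](C2CCCC2)[S:4][O:1]1`. The step drawn here, read from left to right, is a 1,3-dipolar cycloaddition of a sulfine (a thiocarbonyl oxide) to an alkyne.

In the sulfine `C1CCC(/[CH:8]=[S+:4]/[O-:1])C1`, C8 carries the cyclopentyl group and one hydrogen and is drawn with a double bond to S4. S4 bears a formal plus charge and is bonded to O1, which bears a formal minus charge, so the three atoms O1, S4 and C8 form a chain with the oxygen at one end and the carbon at the other. The partner, `FC(F)(F)[C:7]#[CH:2]`, is a terminal alkyne: C2 bears one hydrogen, C7 bears the trifluoromethyl group, and the two are joined by a triple bond.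

Each end of the chain meets one end of the alkyne. The bond C8-C2 forms between the substituted carbon of the sulfine and the hydrogen-bearing alkyne carbon. The bond O1-C7 forms between the oxygen and the alkyne carbon that holds the trifluoromethyl group. C8-S4 drops to a single bond. C2-C7 drops to a double bond. The cyclopentyl group and the three fluorines stay as drawn.

What is new in `FC(F)(F)[C:7]1=[CH:2][C@H:8](C2CCCC2)[S:4][O:1]1` is a five-membered ring of O1, C7, C2, C8 and S4 with no formal charges. C7 now bears both O1 and the trifluoromethyl group, and C8 is a stereocentre with one configuration drawn.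

Electronic energies in the gas phase, barriers from the separated molecules; both levels on geometries from B3LYP-D3(BJ)/def2-SVP. +10.3 kcal/mol: by so much this step's barrier moves from B3LYP-D3(BJ)/def2-SVP, 9.1 kcal/mol, to ωB97M-V/def2-TZVP, 19.4 kcal/mol. In its class, 511 steps computed alike, the same change comes to +10.6 kcal/mol in the median and to between +9.5 kcal/mol and +11.7 kcal/mol in eight of ten: this step lies inside that span. Add the class's median to a barrier at B3LYP-D3(BJ)/def2-SVP: in eight of ten or more of these steps the sum lay within 1.1 kcal/mol of the barrier at ωB97M-V/def2-TZVP; on a next step of the class allow for as much. This step's own sum, 19.7 kcal/mol, misses its barrier at ωB97M-V/def2-TZVP by 0.3 kcal/mol: within the allowance.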